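What does exchanging the methyl group of the diene `[CH2:2]=[CH:4][C:1](=[CH2:3])C` for the fluoro group of `C=CC(=C)F` do to the barrier of the ring closure with the aldehyde `[O:6]=[CH:5]C1CC1`?

As drawn, the varied group sits on C1, an inner carbon of the diene. C1 forms no new bond to another atom, but it is bonded to C3, one of the two termini, and to C4, the other inner carbon. C4 carries C2, the second terminus. The aldehyde brings C5 and O6, and its cyclopropyl group sits on C5. C2-C5 and C3-O6 form, so a ring of six atoms closes, and C1-C4 rises to a double bond, while C1-C3, C2-C4 and C5-O6 drop to single bonds. The change is therefore next to an atom that gains a bond, and it is on the carbon of the new ring double bond.

The forecaster expected electron flow from the diene into the carbonyl to decide the barrier. The forecaster reasoned that a methyl group on C1 would make both termini somewhat more nucleophilic and would help C2 attack C5. The forecaster thought that fluorine would drain density from the whole diene and from C2 in particular. It reasoned that the donation from the fluorine lone pairs would land mainly on C3 and miss the bond to C5. The forecaster concluded that the methyl member would have the lower barrier, and it guessed a size for the gap.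

Barriers are counted from the separated molecules; unless something else is named they are given in electronic energy, in the gas phase, at ωB97M-V/def2-TZVP//B3LYP-D3(BJ)/def2-SVP. On the order of the two members, the blind forecast that the methyl member would have the lower barrier holds: the barrier in electronic energy above the separated molecules at ωB97M-V/def2-TZVP//B3LYP-D3(BJ)/def2-SVP in the gas phase for the fluoro member, 32.4 kcal/mol, is higher than that for the methyl member, 30.6 kcal/mol. The blind forecast of 2.0 kcal/mol for the gap by which the methyl member would lie below the other, both barriers taken in electronic energy above the separated molecules at ωB97M-V/def2-TZVP//B3LYP-D3(BJ)/def2-SVP in the gas phase, came out 0.2 kcal/mol too large, which counts as a hit.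

Going from the methyl member to the fluoro member, the barrier in electronic energy above the separated molecules at ωB97M-V/def2-TZVP//B3LYP-D3(BJ)/def2-SVP in the gas phase of the fluoro member lies 1.8 kcal/mol above that of the methyl member.

Each member passes through an endo transition state in which the reacting atoms form a ring of six atoms. By bond order is meant the Wiberg bond order in the IAO basis, at B3LYP-D3(BJ)/def2-SVP. Turning to the two forming bonds, the two members are about the same in the mean share of their change in bond order that the two forming bonds have made, the share of its change in bond order that C2-C5 has made, the share of its change in bond order that C3-O6 has made and the synchronicity, all at the transition state. As for the place of the saddle point on the path, the transition state is central in both members.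

The step ends in the rings `CC1=CC[C@H](C2CC2)OC1` and `FC1=CC[C@H](C2CC2)OC1`, and the reaction energy in electronic energy between the separate, relaxed molecules of the two sides at ωB97M-V/def2-TZVP//B3LYP-D3(BJ)/def2-SVP in the gas phase for the fluoro member, -23.0 kcal/mol, is higher than that for the methyl member, -24.7 kcal/mol.

Last, for the method used for the geometries, the barrier in electronic energy above the separated molecules at B3LYP-D3(BJ)/def2-SVP in the gas phase for the fluoro member, 27.6 kcal/mol, is higher than that for the methyl member, 25.4 kcal/mol.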